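`Fc1c(F)c(F)c([C:6]2([N+:8](=[O:5])[O-:2])CC[CH2:7]2)c(F)c1F>>[O:5]=[N:8][OH:2].Fc1c(F)c(F)c([C:6]2=[CH:7]CC2)c(F)c1F`

`COC(=O)[C:6]1([N+:8](=[O:5])[O-:2])CC[CH2:7]1>>COC(=O)[C:6]1=[CH:7]CC1.[N:8](=[O:5])[OH:2]`

Each of the two reactions drawn here, read from left to right, is a five-centre loss of nitrous acid from a nitroalkane.

The pentafluorophenyl member and the methoxycarbonyl member share one core. Each reactant is a cyclobutane, a ring of four carbon atoms, that bears a nitro group. Within that group, the nitrogen N8 has a positive formal charge and is drawn with a double bond to O5 and a single bond to the negatively charged O2. N8 is attached to the ring at C6. Next to C6 in the ring stands C7, which carries the hydrogen H7. The remaining ring atoms are methylene carbons.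

In both members, one bond forms and two break: H7-O2 forms, and H7-C7 and C6-N8 break. C7-C6 rises to a double bond in the same step.

The one group that is changed is the other substituent on C6. In the pentafluorophenyl member it is a benzene ring carrying five fluorine atoms, joined to C6 through a ring carbon. In the methoxycarbonyl member it is an ester group, joined to C6 through its carbonyl carbon, with a methyl group on its single-bonded oxygen. This group stands directly on C6, a reacting atom.

Each reaction gives nitrous acid, in which the former H7 is now bonded to O2, and a cyclobutene that keeps the changed group on C6.

One set of geometries, from B3LYP-D3(BJ)/def2-SVP, serves both levels; gaps of 1.0 kcal/mol or less are left uncalled; both members' barriers are counted from the reactant at its lowest located minimum; electronic energy and the gas phase apply to every barrier here.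

At B3LYP/def2-SVP the calculation gives 41.0 kcal/mol for the pentafluorophenyl member and 45.8 kcal/mol for the methoxycarbonyl member; the pentafluorophenyl member's is the lower by 4.8 kcal/mol.

For the pentafluorophenyl member the barrier at B3LYP-D3(BJ)/def2-SVP is 42.0 kcal/mol, for the methoxycarbonyl member it is 46.4 kcal/mol, a gap of 4.4 kcal/mol with the pentafluorophenyl member as the lower.

Set against B3LYP/def2-SVP, B3LYP-D3(BJ)/def2-SVP moves the pentafluorophenyl member's barrier by +1.0 kcal/mol and the methoxycarbonyl member's by +0.6 kcal/mol: the gap (the methoxycarbonyl member's barrier less the pentafluorophenyl member's) goes from +4.8 kcal/mol to +4.4 kcal/mol and so moves by 0.4 kcal/mol.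

Across 88 counted pairs of 93 reactions in this class, the same change of level moves a barrier by 0.5 kcal/mol in the median and a pair's gap by 0.5 kcal/mol, sizes without sign; eight of ten gaps move by 1.6 kcal/mol or less; where the gap is called at B3LYP/def2-SVP, in 48 pairs, the order holds at B3LYP-D3(BJ)/def2-SVP in 36, turns in none and is too close to call in 12; this pair is among those counted.

If a further pair of this class is in question, the gap at B3LYP-D3(BJ)/def2-SVP is estimated as the gap at B3LYP/def2-SVP, plus or minus 1.6 kcal/mol in eight cases of ten; a barrier by itself moves by 0.5 kcal/mol in the median, no further than a gap (0.5 kcal/mol); the 1.6 kcal/mol comes from the spread of the gaps' moves and says nothing of the error of either level.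

This pair's own move of the gap, 0.4 kcal/mol, lies within the 1.6 kcal/mol that covers eight cases of ten; and the order stands: the lower barrier is the pentafluorophenyl member's at B3LYP/def2-SVP and at B3LYP-D3(BJ)/def2-SVP.

How often such an estimate holds was counted on some computed cases of the class; for further cases it may hold less often.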